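`C/[N:1]=[CH:6]/C.C[NH:7][CH2:3]O`

State which bonds change when an imine meets a secondary amine that carries a hydroxymethyl group, and how high the barrier of that step stands. Methyl groups sit on N1, C6 and N7, and a hydroxyl group sits on C3: `C/[N:1]=[CH:6]/C.C[NH:7][CH2:3]O>>C[N:1]([CH:6](C)[NH:7]C)[CH2:3]O`. This step is classed by the bonds that change in it: two carbon-nitrogen bonds form, a carbon-nitrogen bond breaks and a carbon-nitrogen double bond becomes a single bond; the other members are steps that start from two molecules, taken from a public data set and computed anew, that share this pattern. Membership goes by the changing bonds and by which of them share an atom, not by what else the molecules bear; the largest member has 10 non-hydrogen atoms.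

In the imine `C/[N:1]=[CH:6]/C`, N1 and C6 share the double bond, and C6 also bears one hydrogen. In the amino alcohol `C[NH:7][CH2:3]O`, N7 bears one hydrogen and is bonded to C3, a methylene carbon with two hydrogens. Two new bonds link the two molecules: N7-C6 forms between the amine nitrogen and the imine carbon, and C3-N1 forms between the methylene carbon and the imine nitrogen. C3-N7 breaks, which detaches the hydroxymethyl group from N7, and C6-N1 drops to a single bond. At the saddle point N1, C6, N7 and C3 form a ring of four atoms. The product `C[N:1]([CH:6](C)[NH:7]C)[CH2:3]O` is one molecule. Its N1 now bears three carbons: its methyl group, C6 and C3. Its C6 now bears two nitrogens, N1 and N7, and its N7 bears C6 where it bore C3.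

B3LYP-D3(BJ)/def2-SVP for energies, geometries and harmonic frequencies alike, ideal gases at 298.15 K and 1 atm each; in this class two molecules meet at the saddle point, and barriers count from the separated molecules. A free energy of activation holds more than the electronic barrier: the changes in zero-point energy and thermal enthalpy, and the entropy change times minus the temperature. The electronic barrier of this step, 65.3 kcal/mol, becomes 77.7 kcal/mol in free energy: the correction amounts to +12.4 kcal/mol. At the saddle point the two partners travel and tumble as one body; the free motion that is lost shows in the entropy term, +13.0 kcal/mol by itself. Four in five of 102 counted steps of the class show a correction from +12.0 kcal/mol to +15.1 kcal/mol, median +13.9 kcal/mol; this step's correction lies inside that range. On a further step of the class add 13.9 kcal/mol to the electronic barrier and keep a margin of 1.9 kcal/mol: that held in at least four of five counted steps. Here: 65.3 kcal/mol plus 13.9 kcal/mol makes 79.2 kcal/mol, against 77.7 kcal/mol computed: 1.5 kcal/mol apart, inside the margin. B3LYP-D3(BJ)/def2-SVP puts this step's electronic barrier too low: on the same geometries ωB97M-V/def2-TZVP gives 72.8 kcal/mol.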